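The forecaster had the two drawn structures, the list of bonds that change, and the method to be used. It had no energy, no length and no bond order from the calculation.

What do the structures show? The reactant `C[C:1]1=NN2[C:6](C)=[CH:5][CH:7]21` consists of two fused four-membered rings that share the bond between C7 and a nitrogen. One ring contains C1, which is doubly bonded to the other nitrogen and carries a methyl group. The other ring contains C6 and C5, joined by a double bond, with a second methyl group on C6. In the product `C[C:1]1=NN2[C:6]3(C)[CH:5]1[CH:7]23` C7 sits in a three-membered ring with C5 and C6, and C1 belongs to a five-membered ring.

Which bonds have to change? C7-C1 breaks. C7-C6 forms, and C1-C5 forms as well. C6-C5 drops to a single bond. The four carbon atoms C1, C5, C6 and C7 carry the whole event.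

How did the forecaster reason toward a barrier? The forecaster pictured C7 migrating from C1 to C6 in one shift. It reasoned that the migrating carbon would be bound weakly to both termini on its way. The forecaster thought that the two methyl groups would stabilise C6 and C1 as these change partners. From this the forecaster inferred its value for the barrier.

What did it think of the lengths and of the position of the saddle point? The forecaster assumed that bond breaking would run slightly ahead of bond making. It therefore expected C7-C1 to be clearly stretched at the saddle point, and it expected C1-C5 to be somewhat longer still. The forecaster judged that the old bond would be largely broken and the new one partly made, so that the saddle point should lie in the middle of the path.

How high is the climb? For the energies, what follows is electronic energy at B3LYP-D3(BJ)/def2-SVP in the gas phase wherever nothing else is named, with each barrier counted from the minimum at the reactant end of the path. The calculation finds an 84.2 kcal/mol barrier in electronic energy above the minimum at the reactant end of the path at B3LYP-D3(BJ)/def2-SVP in the gas phase. Against that value, the blind forecast of 30.0 kcal/mol for the barrier in electronic energy above the minimum at the reactant end of the path at B3LYP-D3(BJ)/def2-SVP in the gas phase came out 54.2 kcal/mol too low.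

Where does the path end in energy? The two minima are separated by a reaction energy of 3.9 kcal/mol in electronic energy between the minima at the two ends of the path at B3LYP-D3(BJ)/def2-SVP in the gas phase.

How long is the bond that has to go? The optimised reactant has C7-C1 measuring 1.52 Å at the reactant end of the path, and the saddle point has C7-C1 measuring 1.53 Å at the transition state. The forecast of 2.00 Å for C7-C1 came out 0.47 Å too long.

How close have C1 and C5 come? The computed geometry shows C1-C5 measuring 1.73 Å, to be set beside C1-C5 measuring 1.51 Å at the product end of the path. For this contact, the blind forecast of 2.10 Å for C1-C5 at the transition state came out 0.37 Å too long.

And the third bond? In the same geometry one finds C7-C6 measuring 1.64 Å, and the reacting atoms form a ring of four atoms there.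

How far has each bond come in terms of bond order? A word on definitions: the bond orders are of Wiberg's kind, in the IAO basis and the charges are IAO charges. C7-C1 has covered 11% of the way to its product bond order at the transition state. The old bond is thus less broken than the forecaster expected. For the two new bonds, C1-C5 has covered 64% of the way to its product bond order, and C7-C6 has covered 55% of the way to its product bond order. As to sequence, along the path C1-C5 changes before C7-C1, and along the path C7-C1 lags behind C7-C6. The forecaster's guess that bond breaking would run slightly ahead of bond making does not hold. The former double bond appears as C6-C5 with a bond order of 1.35 at the transition state.

Where, then, does the saddle point lie on the path? The bond orders say that on average the three forming and breaking bonds stand at 43% of their change in bond order. On its position, the blind forecast that the transition state would be central holds: this is a central transition state.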